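Notes to self on this ring opening. The forecaster could see the structures, the bonds that change, the level and the medium, and it saw no number of the calculation: no energy, no length, no bond order.

The drawing comes first. `O=[C:8]1[CH2:9][C:4](Cl)=[CH:2][CH2:5][O:7]1` is a six-membered ring made of C8, C9, C4, C2, C5 and O7. C8 is the carbonyl carbon, bonded to C9 and to the ring oxygen O7. C9 is a methylene between C8 and C4, C4 carries the chlorine and a double bond to C2, and C5 is a methylene between C2 and O7. The step gives `O=[C:8]=[O:7]` and `[CH2:5]=[CH:2][C:4](=[CH2:9])Cl`. Two bonds break, C9-C8 and C5-O7, so C8 leaves with O7 and the carbonyl oxygen, and the four carbons C9, C4, C2 and C5 stay behind as a chain. In that chain C9-C4 and C2-C5 are double bonds and C4-C2 is a single bond, while in the carbon dioxide O7-C8 has become a double bond.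

The forecaster pictured a cycloreversion, the reverse of a cycloaddition with carbon dioxide as the two-atom partner. It reasoned that six pi electrons would reorganize as the ring opened at both bonds in one event. The two breaking bonds were not expected to be equivalent. C5-O7 was thought to be the weaker one, a polar allylic carbon-oxygen single bond of an ester. Stretching it should develop carboxylate-like character on the oxygen side and allyl-cation-like character over C5, C2 and C4. The chlorine on C4 could share in that through its lone pairs. The forecaster expected C5-O7 to be the more advanced bond at the transition state. C9-C8 should lag a little, and the forecaster guessed a length for each. Both bonds would be stretched beyond their resting lengths, and neither would be fully broken. The forecaster reasoned that an uphill direction and incomplete elongation would make the transition state central. It argued that carbon dioxide would be a very poor partner for addition. Its extrusion should then be the uphill direction in electronic energy, the forecaster went on, though that inference is mistaken: being a poor partner for addition points, if anything, the other way. The barrier should stand above those of ordinary pericyclic openings of carbocyclic six-membered rings, and the forecaster guessed a single figure for it.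

Now the calculation, item by item, bonds before energies. The carbon-oxygen side of the ring has C5-O7 measuring 1.42 Å at the reactant end of the path and C5-O7 measuring 2.19 Å at the transition state. The forecast of 2.05 Å for C5-O7 is 0.14 Å shorter than the calculated value and counts as a hit. Over on the carbon-carbon side, the optimised structures have C9-C8 measuring 1.52 Å at the reactant end of the path and C9-C8 measuring 1.77 Å at the transition state. The forecast of 2.25 Å for C9-C8 is 0.48 Å longer than the calculated value.

How far has each bond come? By bond order is meant the Wiberg bond order in the IAO basis, by charge the IAO charge, at B3LYP-D3(BJ)/def2-SVP. The pair that breaks shows C9-C8 with a bond order of 0.62 at the transition state and C5-O7 with a bond order of 0.28. Next come C9-C4 with a bond order of 1.27, C2-C5 with a bond order of 1.52 and O7-C8 with a bond order of 1.51. Then comes C4-C2 with a bond order of 1.37. In terms of progress, C9-C8 has made 35% of its change in bond order, and C5-O7 has made 70% of its change in bond order. The two breaking bonds have made 53% of their change in bond order on average. As for the place of the saddle point on the path, the blind forecast that the transition state would be central holds: the saddle point is central. The path has a single stage, and along the path C9-C8 lags behind C5-O7.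

That leaves the height of the pass. The level is ωB97M-V/def2-TZVP//B3LYP-D3(BJ)/def2-SVP in the gas phase and the energies are given in electronic energy, unless something else is named; a barrier is counted from the minimum at the reactant end of the path. The calculation gives a barrier in electronic energy above the minimum at the reactant end of the path at ωB97M-V/def2-TZVP//B3LYP-D3(BJ)/def2-SVP in the gas phase that comes to 44.8 kcal/mol. The blind forecast of 48.0 kcal/mol for the barrier in electronic energy above the minimum at the reactant end of the path at ωB97M-V/def2-TZVP//B3LYP-D3(BJ)/def2-SVP in the gas phase lies 3.2 kcal/mol over the calculated value.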